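What does the step `C=[CH:4][C:3]1(N)O[CH:9]1[CH3:7]>>C=[C:4]=[C:3](N)O[CH:9]=[CH2:7].[H][H]` do to its named atoms, and where does its barrier stand among steps of its class?

In the reactant `C=[CH:4][C:3]1(N)O[CH:9]1[CH3:7]`, C3 and C9 belong to a three-membered ring that is closed by an oxygen atom. C3 bears an amino group and a vinyl group. The vinyl group is attached through C4, which carries H4 and a double bond to a methylene end. C9 bears one hydrogen of its own and a methyl group, whose carbon is C7 and whose hydrogens include H7. On the other side of the arrow stand `C=C=C(N)OC=C` and dihydrogen, `[H][H]`. Its class: steps of two public data sets, computed anew, in which bonds between the same elements form, break and change their order in the same pattern.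

One molecule enters this step and two leave it. Three bonds break: C3-C9 in the ring, C4-H4 on the vinyl group and C7-H7 on the methyl group. One bond forms: H4-H7, which joins the two departing hydrogens into dihydrogen. C9-C7 rises to a double bond, and C3-C4 rises to a double bond. The oxygen atom keeps its two bonds to carbon, and the amino group stays on C3. New in the organic product is an open chain with an allene unit, in which C4 stands between two double bonds, and a vinyl group on the oxygen, made up of C9 and C7. At the saddle point the reacting atoms C3, C4, H4, H7, C7 and C9 form a ring of six atoms.

Geometries from B3LYP-D3(BJ)/def2-SVP; on them electronic energies in the gas phase, barriers from the minimum at the reactant end of the path. Between M06-2X/def2-TZVP and ωB97M-V/def2-TZVP this step's barrier moves by +0.2 kcal/mol: from 94.0 kcal/mol to 94.2 kcal/mol. That move has a median of +1.0 kcal/mol in its class (35 steps computed alike) and runs from -0.7 kcal/mol to +2.0 kcal/mol in eight of ten: this step lies inside that span. Add the class's median to a barrier at M06-2X/def2-TZVP: in eight of ten or more of these steps the sum lay within 1.7 kcal/mol of the barrier at ωB97M-V/def2-TZVP; on a next step of the class allow for as much. For this step the sum is 95.0 kcal/mol and the barrier at ωB97M-V/def2-TZVP 94.2 kcal/mol: 0.8 kcal/mol apart, within the allowance; taken as it is, the barrier at M06-2X/def2-TZVP misses that at ωB97M-V/def2-TZVP by 0.2 kcal/mol; this step is one of the 35 steps counted.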